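`[CH2:8]=[S+:1][O-:4].O=C/[CH:3]=[CH:9]/C(F)(F)F>>O=C[C@H:3]1[O:4][S:1][CH2:8][C@@H:9]1C(F)(F)F`

`[CH2:8]=[S+:1][O-:4].CC/[CH:9]=[CH:3]/C=O>>CC[C@H:9]1[CH2:8][S:1][O:4][C@@H:3]1C=O`

The two reactions shown share their class: either one, taken from left to right as drawn, is a 1,3-dipolar cycloaddition of a sulfine (a thiocarbonyl oxide) to an alkene.

The trifluoromethyl member and the ethyl member share their sulfine: on the left-hand side of each stands the same molecule, in which the methylene carbon C8 is doubly bonded to sulfur S1, and S1, with a positive formal charge, is singly bonded to oxygen O4, with a negative formal charge. Beside it stands an alkene with a double bond between C3 and C9; C3 bears a formyl group, and C9 bears the group that names the member. On the right-hand side of each stands one neutral molecule, a five-membered ring running through C3, O4, S1, C8 and C9. Two bonds form, C8-C9 and O4-C3. C8-S1 drops to a single bond, C9-C3 drops to a single bond, and the formal charges on S1 and O4 are gone. The one group that is changed is the one on C9: trifluoromethyl in the trifluoromethyl member, ethyl in the ethyl member. On the left-hand side it sits on an alkene carbon, and on the right-hand side on a ring carbon bonded to C8 and C3. On both sides it stands directly on an atom whose bonds change.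

Neither the level nor the medium changes: each number is a reaction energy at B3LYP-D3(BJ)/def2-SVP in the gas phase; lower means further towards the negative; at 1.0 kcal/mol or less apart, two reaction energies are too close to call; either member's reaction energy is a difference between the separate, relaxed molecules of the two sides: right-hand side less left-hand side; the structures of reactants and products were optimised once, at B3LYP-D3(BJ)/def2-SVP, and their harmonic frequencies come from that level too; free energy is meant at 298.15 K, with each molecule as an ideal gas at 1 atm; where two molecules become one, the free motion of two is traded for vibration in one, and the entropy so lost puts the reaction energy in free energy above the electronic one. In electronic energy the reaction energy of the trifluoromethyl member is -46.4 kcal/mol and that of the ethyl member -40.7 kcal/mol, so that the trifluoromethyl member lies 5.7 kcal/mol lower. For the reaction energy in free energy the calculation returns -28.5 kcal/mol for the trifluoromethyl member and -23.4 kcal/mol for the ethyl member, so that the trifluoromethyl member lies 5.1 kcal/mol lower. The difference, the ethyl member's reaction energy less the trifluoromethyl member's, is itself a reaction energy: that of a formal exchange, the ethyl member's reaction run forwards and the trifluoromethyl member's run backwards. The trifluoromethyl member's reaction energy shifts by +17.9 kcal/mol between electronic energy and free energy; the ethyl member's shifts by +17.3 kcal/mol; the difference reads +5.7 kcal/mol in electronic energy and +5.1 kcal/mol in free energy and so changes by 0.6 kcal/mol. From 376 reactions of this class 480 pairs were formed and counted: 0.5 kcal/mol is the median size of a difference's change, 18.6 kcal/mol that of a reaction energy's shift; in eight pairs out of ten the change is 1.0 kcal/mol or less; for the 374 pairs that can be ranked in electronic energy, the ranking in free energy is the same in 337, reversed in none and too close to call in 37; this pair was itself counted. In the case of one more pair from this class, take the difference in free energy to be its value in electronic energy: within 1.0 kcal/mol of that value eight times out of ten; of the 374 ranked pairs the ranking survives in 337; for a single reaction energy the median shift is 18.6 kcal/mol, two times the difference's 0.5 kcal/mol or more; the accuracy of the harmonic treatment is not what these counts test. Carried over unchanged, this pair's difference would be off by 0.6 kcal/mol, within the 1.0 kcal/mol allowed; in electronic energy as in free energy, the lower reaction energy belongs to the trifluoromethyl member.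

How often such an estimate holds was counted on some computed cases of the class; for further cases it may hold less often.

The def2-SVP basis is too small for the bonds of oxidised sulfur. On the same geometries the more reliable ωB97M-V/def2-TZVP gives electronic reaction energies of -37.9 kcal/mol for the trifluoromethyl member and -32.2 kcal/mol for the ethyl member.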